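`C1O[C@H]1[C@@H]1[NH:1][CH2:9]1`

Notes to self, hydrogen shift in the aziridine-epoxide compound. Two bonds change: C9-H9 breaks and N1-H9 forms. Which other reactions change the same two bonds, and how well does their spread of barriers place this one? I come back to that once the case itself is down.

The structures. The reactant `C1N[C@H]1[C@H]1CO1` is two three-membered rings joined by one carbon-carbon bond: one ring holds the nitrogen, the other the oxygen. With labels it is `C1O[C@H]1[C@@H]1[NH:1][CH2:9]1`. N1 and C9 are direct neighbours in the nitrogen ring, N1 carries one hydrogen of its own, and C9 is the methylene corner that holds H9. In the product `C1O[C@H]1[C@@H]1[NH2+:1][CH-:9]1` the former H9 sits on N1. N1 now carries two hydrogens and a formal positive charge, and C9 keeps one hydrogen and a formal negative charge. The charges stand on adjacent ring atoms. Both rings are still drawn closed, and the oxygen ring is drawn unchanged on both sides.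

H9 moves between two atoms that are bonded to one another, so the reacting atoms N1, C9 and H9 form a ring of three atoms at the transition state. As for where that point lies on the path, the transition state is central.

How high is the climb? Convention for the energies: what follows is electronic energy at ωB97M-V/def2-TZVP on geometries from B3LYP-D3(BJ)/def2-SVP in the gas phase wherever nothing else is named, with each barrier counted from the minimum at the reactant end of the path. For this shift the calculation finds a 67.5 kcal/mol barrier in electronic energy above the minimum at the reactant end of the path at ωB97M-V/def2-TZVP//B3LYP-D3(BJ)/def2-SVP in the gas phase. And where does the product end up? The two ends of the path are separated by a reaction energy of 51.9 kcal/mol in electronic energy between the minima at the two ends of the path at ωB97M-V/def2-TZVP//B3LYP-D3(BJ)/def2-SVP in the gas phase.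

Now back to the opening question. What makes a set of reactions one class here? The class is defined by the bonds that form and break (N1-H9 forms, and C9-H9 breaks), by one reactant molecule and by the data set of Grambow, Pattanaik and Green, computed anew at B3LYP-D3(BJ)/def2-SVP; nothing else is shared by rule. The numbers of the class are counted over 52 of the reactions of this class from the data set of Grambow, Pattanaik and Green that we have computed anew, drawn by lot, each with a path of our own that joins its two ends. The anchor is a median barrier of the class of 75.6 kcal/mol in electronic energy above the minimum at the reactant end of the path. Toward the upper end of the spread stands a 90th-percentile barrier of the class of 88.3 kcal/mol. For the energy between the two ends, the count gives a median reaction energy of the class of 51.0 kcal/mol in electronic energy.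

What does that set say about my reaction when it is itself left out? For the barrier, the class card's estimate of 75.8 kcal/mol for the barrier in electronic energy above the minimum at the reactant end of the path at ωB97M-V/def2-TZVP//B3LYP-D3(BJ)/def2-SVP in the gas phase, made without this reaction, came out 8.3 kcal/mol too high. To judge one miss I need the card's record over its own set, which is a mean absolute error of 8.9 kcal/mol for the card's own estimate of the barrier in electronic energy (the median of the other members), each member left out in turn.

Lengths, kept for the end. How long are the two changing bonds at the saddle points of the set? The count has a median N1-H9 length of 1.18 Å at the transition states of the class and a median C9-H9 length of 1.39 Å. The upper end for the forming bond is a 90th-percentile N1-H9 length of 1.25 Å. For the forming bond in my case, the class card's estimate of 1.18 Å for N1-H9 at the transition state, made without this reaction, came out 0.01 Å too long. For the breaking bond, the class card's estimate of 1.39 Å for C9-H9 at the transition state, made without this reaction, came out exactly right. The optimised saddle point of this reaction has N1-H9 at 1.17 Å and C9-H9 at 1.39 Å at the transition state.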